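A: Here is what the forecaster saw: `c1c(-c2cc([nH]n2)-c2ccccc2)[c:9]([O-:2])c(OC)c(OC)c1.C=C[CH2:5][Br:6]>>c1(-c2[nH]nc(c2)-c2ccc(OC)c(OC)[c:9]2[O:2][CH2:5]C=C)ccccc1.[Br-:6]`. The forecaster reasoned that O2 would attack C5 from the back and that bromide would leave C5 in the same step.

B: What class is that?

A: As drawn, the step is a substitution of halide by an aryloxide.

B: What did the forecaster make of the oxygen?

A: The forecaster judged that O2 would be a moderate nucleophile. It reasoned that the negative charge would spread into the ring and on into the pyrazole. It also reasoned that the methoxy groups would help a little, but that the spread of charge would make O2 less reactive than an alkoxide.

B: And the other partner?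

A: The forecaster argued that the vinyl group would stabilise the transition state by overlap of its pi system with the forming and breaking bonds. It judged that bromide would be a good leaving group.

B: Did it give any thought to the two partners before they react?

A: The forecaster pictured the anion held to the allyl bromide by electrostatic attraction. It reasoned that climbing out of that well would add to the barrier.

B: So what did it commit to?

A: The forecaster guessed a height for the barrier. It also guessed a stretched C5-Br6 and a forming O2-C5, each with a definite length at the saddle point.

B: Now the calculation. What stands behind it?

A: The structures and energies were produced by the neural network potential OrbMol v2. The measure is gas-phase electronic energy, from the partners' complex, unless said otherwise.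

B: What is the barrier, then?

A: The step carries a 14.7 kcal/mol barrier. The blind guess of 12.0 kcal/mol for the barrier came out 2.7 kcal/mol too low. The barrier belongs to a single starting conformer.

B: How do the three reacting atoms line up at the transition state?

A: The computed structure has O2-C5-Br6 at 171° in the transition structure.

B: How far has each bond changed there?

A: GFN2-xTB gave charges and Wiberg bond orders. The two bonds in change show an O2-C5 bond order of 0.28 in the transition state and a C5-Br6 bond order of 0.48. The link from the oxygen to its ring carbon shows a C9-O2 bond order of 1.32.

B: Where does the charge go?

A: The substrate has given up charge at the saddle point, and the allyl bromide has taken up charge at the saddle point.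

B: Now the lengths, beginning with the bond to bromine.

A: The computed structures show C5-Br6 of length 1.98 Å at the path's start and a C5-Br6 distance of 2.44 Å at the saddle point. The guess of 2.33 Å for C5-Br6 turned out 0.11 Å too short.

B: And the new bond to oxygen?

A: In the calculation it comes with O2-C5 at 1.45 Å at the path's product end and an O2-C5 distance of 2.08 Å at the saddle point. The forecast of 2.00 Å for O2-C5 turned out 0.08 Å too short. The potential was built to copy ωB97M-V/def2-TZVPD.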